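The question asks how high the barrier of this step is when it is quoted in each kind of energy that the calculation provides. In `C/[CH:7]=[CH:9]/[CH:8]=[CH2:3]`, C7 carries a methyl group, C3 is a methylene end, and C8 and C9, the two inner carbons, carry only hydrogen. In `Fc1cc(F)cc(C[CH:1]=[O:2])c1`, C1 is the aldehyde carbon and O2 its oxygen; C1 carries a methylene group, and that group links it to a benzene ring with two fluorine atoms, each meta to the link. The product is `C[C@H:7]1[CH:9]=[CH:8][CH2:3][C@@H:1](Cc2cc(F)cc(F)c2)[O:2]1`. Its ring consists of O2, C1, C3, C8, C9 and C7, six atoms in all, and the methyl group and the fluorinated benzyl group stay on C7 and C1.

Comparing the two sides, two bonds form, C3-C1 and C7-O2. C3-C8, C9-C7 and C1-O2 each drop to a single bond, and C8-C9 rises to a double bond. As drawn, from left to right, this step is a hetero-Diels-Alder reaction of a diene with a heterodienophile. The saddle point of this step is endo, and its reacting atoms form a ring of six atoms.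

How high does that saddle point stand above the separated molecules, and what does each further term do to the number? To begin with the convention, the level is ωB97M-V/def2-TZVP//B3LYP-D3(BJ)/def2-SVP in the gas phase, the energies are given in electronic energy and a barrier is counted from the separated molecules, unless something else is named. On that footing the step has a barrier that comes to 19.7 kcal/mol above the separated molecules, in electronic energy at ωB97M-V/def2-TZVP//B3LYP-D3(BJ)/def2-SVP in the gas phase.

Zero-point energy comes next, and with it the step shows a barrier that comes to 22.2 kcal/mol above the separated molecules, in electronic energy with zero-point energy at ωB97M-V/def2-TZVP//B3LYP-D3(BJ)/def2-SVP in the gas phase. For enthalpy, the calculation arrives at a barrier that comes to 21.1 kcal/mol above the separated molecules, in enthalpy at ωB97M-V/def2-TZVP//B3LYP-D3(BJ)/def2-SVP in the gas phase. The harmonic free energy comes out as a barrier that comes to 36.9 kcal/mol above the separated molecules, in free energy (harmonic, 1 atm) at ωB97M-V/def2-TZVP//B3LYP-D3(BJ)/def2-SVP in the gas phase. How large is that shift on its own? Going from electronic energy to free energy (harmonic, 1 atm) at B3LYP-D3(BJ)/def2-SVP in the gas phase raises the barrier, counted from the separated molecules, by 17.2 kcal/mol.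

What becomes of the free energy when the low modes are handled differently? With the low modes after Grimme, the step has a barrier that comes to 37.2 kcal/mol above the separated molecules, in free energy (low modes after Grimme, 1 atm) at ωB97M-V/def2-TZVP//B3LYP-D3(BJ)/def2-SVP in the gas phase.

One choice remains, the reference state. The standard state of a free energy for dissolved molecules is the fixed molar concentration, the same for every species, to which that free energy refers. On the molar standard state, the harmonic treatment gives a barrier that comes to 35.0 kcal/mol above the separated molecules, in free energy (harmonic, 1 M) at ωB97M-V/def2-TZVP//B3LYP-D3(BJ)/def2-SVP in the gas phase. On the same standard state, the low modes after Grimme give a barrier that comes to 35.3 kcal/mol above the separated molecules, in free energy (low modes after Grimme, 1 M) at ωB97M-V/def2-TZVP//B3LYP-D3(BJ)/def2-SVP in the gas phase.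

Where does the step lead? The path has a reaction energy of -21.5 kcal/mol between the minima at the two ends of the path, in electronic energy at ωB97M-V/def2-TZVP//B3LYP-D3(BJ)/def2-SVP in the gas phase. The same path has a reaction energy of -18.6 kcal/mol between the minima at the two ends of the path, in electronic energy at B3LYP-D3(BJ)/def2-SVP in the gas phase.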